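`FC(F)(F)c1ccc([N:6]=[N+:7]=[N-:1])cc1.FC(F)C[C:4]#[CH:8]`

What changes along with the barrier when the group on N6 of the azide is swapped?

Let us start from the one position that varies. That position is the group on N6, and four groups are tried there: 4-(trifluoromethyl)phenyl, cyanomethyl, methylsulfonyl and trimethylsilyl. Every member shares the alkyne `C#CCC(F)F`. Here is the 4-(trifluoromethyl)phenyl member as a whole reaction, with the reacting atoms labelled: `FC(F)(F)c1ccc([N:6]=[N+:7]=[N-:1])cc1.FC(F)C[C:4]#[CH:8]>>FC(F)C[c:4]1[n:6](-c2ccc(C(F)(F)F)cc2)[n:7][n:1][cH:8]1`. Take a moment to read the labels. The azide chain runs N6, N7, N1. The alkyne has C4, which carries the chain with the two fluorines, and C8, which carries a hydrogen. Two bonds form in every member, N6-C4 and N1-C8. Each product then holds a ring of five atoms: N6, N7, N1, C8 and C4.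

Now look at the other three azides: `N#CC[N:6]=[N+:7]=[N-:1]`, `CS(=O)(=O)[N:6]=[N+:7]=[N-:1]` and `C[Si](C)(C)[N:6]=[N+:7]=[N-:1]`. In all four the group sits directly on N6, one of the two azide atoms that take up a new bond, and two bonds away from N1, the other one. The groups sort by the atom that joins them to N6. In the 4-(trifluoromethyl)phenyl member it is a ring carbon and in the cyanomethyl member a methylene carbon, while the methylsulfonyl member joins through sulfur and the trimethylsilyl member through silicon.

A word on the energies: here the level is ωB97M-V/def2-TZVP//B3LYP-D3(BJ)/def2-SVP in the gas phase, energies are told in electronic energy and a barrier is measured from the complex of the two partners, save where something else is named. How high is the climb for each group? In rising order of the barrier in electronic energy above the complex of the two partners at ωB97M-V/def2-TZVP//B3LYP-D3(BJ)/def2-SVP in the gas phase: the cyanomethyl member, 23.6 kcal/mol, and the methylsulfonyl member, 23.9 kcal/mol, about the same; the 4-(trifluoromethyl)phenyl member, 25.7 kcal/mol, and the trimethylsilyl member, 26.3 kcal/mol, about the same. The whole series spans a range of 2.7 kcal/mol between the lowest and the highest value of the barrier in electronic energy above the complex of the two partners at ωB97M-V/def2-TZVP//B3LYP-D3(BJ)/def2-SVP in the gas phase in the series.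

Now the reaction energies. In rising order of the reaction energy in electronic energy between the minima at the two ends of the path at ωB97M-V/def2-TZVP//B3LYP-D3(BJ)/def2-SVP in the gas phase: the cyanomethyl member, -69.8 kcal/mol; the 4-(trifluoromethyl)phenyl member, -64.2 kcal/mol; the trimethylsilyl member, -62.0 kcal/mol; the methylsulfonyl member, -60.1 kcal/mol. Does the reaction energy go along with the barrier here?

Among the four members, in two of the four pairs that differ in both, the lower barrier in electronic energy above the complex of the two partners at ωB97M-V/def2-TZVP//B3LYP-D3(BJ)/def2-SVP in the gas phase goes with the lower reaction energy between the minima at the two ends of the path, in the other two with the higher: the two do not go one way together.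

Let us turn to the transition state itself. How long is the new bond at the varied position? In rising order of the length of N6-C4 at the transition state: the trimethylsilyl member, 2.18 Å; the methylsulfonyl member, 2.23 Å, and the cyanomethyl member, 2.24 Å, and the 4-(trifluoromethyl)phenyl member, 2.26 Å, about the same. For the other new bond, the optimised structures have N1-C8 measuring 2.09 Å at the transition state of the 4-(trifluoromethyl)phenyl member and N1-C8 measuring 2.12 Å at the transition state of the methylsulfonyl member. The remaining two members have N1-C8 measuring 2.14 Å at the transition state of the cyanomethyl member and N1-C8 measuring 2.11 Å at the transition state of the trimethylsilyl member.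

How far have these bonds come at that point? One convention is needed here: the bond orders are of Wiberg's kind, in the IAO basis, at B3LYP-D3(BJ)/def2-SVP. In the calculation, the transition state is early in all four members. For two of the groups, the two forming bonds have made 22% of their change in bond order on average at the transition state of the cyanomethyl member, and the two forming bonds have made 22% of their change in bond order on average at the transition state of the methylsulfonyl member. For the other two, the two forming bonds have made 23% of their change in bond order on average at the transition state of the 4-(trifluoromethyl)phenyl member, and the two forming bonds have made 24% of their change in bond order on average at the transition state of the trimethylsilyl member.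

How evenly do the two bonds change? The aryl and sulfonyl cases come with a synchronicity of 0.88 at the transition state of the 4-(trifluoromethyl)phenyl member and a synchronicity of 0.88 at the transition state of the methylsulfonyl member. The cyanomethyl and silyl cases come with a synchronicity of 0.93 at the transition state of the cyanomethyl member and a synchronicity of 0.96 at the transition state of the trimethylsilyl member. Bond by bond, at the transition state of the cyanomethyl member, N1-C8 and N6-C4 are about equally far along, and at the transition state of the trimethylsilyl member, N1-C8 and N6-C4 are about equally far along.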